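In `CO[C:5]1=[N:7][C@H:4](C2OCCO2)[CH2:9]1>>CO[C:5](/[N:7]=[CH:4]\C1OCCO1)=[CH2:9]` the one bond to be broken is C9-C4. Three further bonds change their order: C9-C5, N7-C4 and C5-N7. As drawn, from left to right, this step is a four-electron ring opening of a 1-azetine. The reactant `CO[C:5]1=[N:7][C@H:4](C2OCCO2)[CH2:9]1` is a four-membered ring of three carbons and one nitrogen, with C5, N7, C4 and C9 in that order around it. C5 and N7 share the one double bond of this ring. C5 carries a methoxy group outside the ring and bears no hydrogen. N7 also bears no hydrogen and links C5 to C4. C4 is the one stereocentre of the molecule, drawn with a defined configuration; it bears one hydrogen and a dioxolane ring, attached through the dioxolane carbon that lies between the two oxygens. This five-membered ring is drawn unchanged on both sides of the reaction. C9 is a methylene carbon with two hydrogens, bonded to both C4 and C5.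

C9-C4 breaks, and the four-membered ring opens. C9-C5 rises to a double bond, N7-C4 rises to a double bond, and C5-N7 drops to a single bond. No hydrogen changes its atom, and reactant and product are isomers. In the open-chain product `[CH2:9]=[C:5](/[N:7]=[CH:4]\C1OCCO1)OC`, C9 is a terminal methylene end and the methoxy group stays on C5. C4 is no longer a stereocentre, and the new N7-C4 double bond is drawn with C5 and the dioxolane carbon on the same side.

Both barriers are electronic energies in the gas phase, counted from the reactant at its lowest located minimum, on geometries from B3LYP-D3(BJ)/def2-SVP. Between B3LYP-D3(BJ)/def2-SVP and B3LYP-D3(BJ)/def2-TZVP this step's barrier moves by -2.5 kcal/mol: from 40.7 kcal/mol to 38.2 kcal/mol. The class's own record, 328 steps computed alike: a median move of -1.3 kcal/mol, eight of ten from -1.7 kcal/mol to -0.7 kcal/mol: this step lies under the lower end of that span. A next step of this class computed alike: its barrier at B3LYP-D3(BJ)/def2-SVP plus the class's median, give or take 0.6 kcal/mol, is what to expect at B3LYP-D3(BJ)/def2-TZVP: it held in eight of ten or more of these steps. On this step itself 40.7 kcal/mol with the median added gives 39.4 kcal/mol, 1.2 kcal/mol from the 38.2 kcal/mol at B3LYP-D3(BJ)/def2-TZVP: outside that allowance.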